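Question: for the step `C[N-:3][N+:9]#[C:7]C(F)(F)F.C[CH:2]=[CH2:8]>>C[N:3]1[N:9]=[C:7](C(F)(F)F)[CH2:8][C@@H:2]1C`, how far along its path does the saddle point lie, and where does that position stand among the steps of its class?

Two bonds have to be made, C7-C8 and N3-C2, and the drawn structures show none that has to be broken outright. C7-C8 joins a carbon of the chain to the methylene end of the alkene, and N3-C2 joins a nitrogen of the chain to the other alkene carbon.

As drawn, from left to right, this step is a 1,3-dipolar cycloaddition of a nitrile imine to an alkene.

One reactant, `C[N-:3][N+:9]#[C:7]C(F)(F)F`, is an open chain that runs from a methyl group through N3 and N9 to C7 and ends in a trifluoromethyl group. N3 carries the formal negative charge and the methyl group. N9 carries the formal positive charge and has no substituent of its own. N3 and N9 are joined by a single bond as drawn, and N9 is joined to C7 by a triple bond. C7 bears the trifluoromethyl group, whose three fluorine atoms stand on the carbon next to C7.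

The other reactant, `[CH2:8]=[CH:2]C`, is propene. C2 is the alkene carbon that bears a methyl group and one hydrogen, and C8 is the methylene end, with two hydrogens.

In the product, `C[C@H:2]1[CH2:8][C:7](C(F)(F)F)=[N:9][N:3]1C`, C7 is joined to C8 and N3 is joined to C2, so a ring closes through N3, N9, C7, C8 and C2. C7-N9, a triple bond as drawn in the reactant, stands as a double bond in the product, and C8-C2 drops to a single bond. N3-N9 is drawn as a single bond on both sides. The substituents stay where they were: the methyl group on N3, the trifluoromethyl group on C7 and the methyl group on C2. C2 is now bonded to N3, C8, its methyl group and a hydrogen, and the product is drawn with one configuration at this stereocentre. The product as drawn carries no formal charges.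

At the saddle point, the reacting atoms N3, N9, C7, C8 and C2 form a ring of five atoms.

A bond's progress is the share made of its change in Wiberg bond order from end to end of the path; the energies, electronic, in the gas phase, at B3LYP-D3(BJ)/def2-SVP, count from the complex of the two partners. This step's barrier is 7.3 kcal/mol and its reaction energy -65.9 kcal/mol. The saddle point has C7-C8 at 2.27 Å (bond order 0.25) and N3-C2 at 2.60 Å (bond order 0.16). The 273 steps of its class, computed alike, have a median of 23% for how far the two forming bonds have come at the saddle point, and eight of ten lie between 19% and 26%; here it is 21% on the mean: this step lies inside that span. Up to a reaction energy of -56.0 kcal/mol, their median, these steps make up the more downhill half, with saddle points at a median of 22%; the other half at 25%: in this class the bonds have come less far at the saddle points of the more downhill steps; this step is of the more downhill half. Three classes computed alike, in the order of their median reaction energies, each with that median and with the median of how far the bonds have come at its saddle points: this step's own class, 273 steps: -56.0 kcal/mol, 23%; 43 steps of the kind a 4 pi electrocyclic ring closure of a pentadienyl cation: -19.5 kcal/mol, 29%; 333 steps of the kind a cheletropic loss of carbon monoxide from a cyclic ketone to a diene: +28.4 kcal/mol, 58%. Within 4 points of the median of this step's class: there lie eight of ten or more of its steps, and so much a next step of the class has to allow for; less far the more downhill that next step is.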